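What happens to the bonds in this reaction, and how high is the climb on the way?

Take it patiently, and start with what the drawing shows: `CO[C:7](=[CH2:2])[O:4][CH2:1][C:8]#[C:9]CC(C)C>>CO[C:7]([CH2:2][C:9](CC(C)C)=[C:8]=[CH2:1])=[O:4]`. C7 carries a methoxy group, a double bond to the methylene end C2, and the oxygen O4. O4 is joined to the methylene carbon C1, and C1 is joined to the alkyne carbon C8. The far alkyne carbon C9 carries an isobutyl group. The six atoms C2, C7, O4, C1, C8 and C9 form one chain, with the carbons C2 and C9 at its two ends.

Now compare the two sides. C2-C9 forms and O4-C1 breaks. C7-O4 rises to a double bond, and C2-C7 drops to a single bond. The right-hand side is a methyl ester with an allene across C1, C8 and C9. The step drawn here, read from left to right, is a propargyl Claisen-type [3,3]-sigmatropic rearrangement to an allene.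

What might one look for from the structures alone? The forecaster reasoned that the methoxy group on C7 would stabilise positive charge there as O4-C1 lengthened. It expected O4-C1 to change before C2-C9 along the path. The forecaster thought that a propargyl partner should rearrange less easily than an allyl one, and that the ketene acetal should lower the barrier. The forecaster inferred a value for the barrier from these two influences. The transition state should stand central on the path. The forecaster pictured one stage through a single transition state.

Now take the path from the reactant end, keeping two pairs of atoms in view. Unless something else is named, barriers are counted from the minimum at the reactant end of the path and given in electronic energy, in the gas phase, at B3LYP-D3(BJ)/def2-SVP. By bond order is meant the Wiberg bond order in the IAO basis. Watch C2 and C9, and O4 and C1: 2% of the way along the stretch of the path in which the bonds change, the electronic energy at B3LYP-D3(BJ)/def2-SVP in the gas phase lies 11.0 kcal/mol above the minimum at the reactant end of the path; C2-C9 measures 2.69 Å (bond order 0.04), O4-C1 measures 1.48 Å (0.86).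

Where does the transition state lie? The transition state is reached at 35% of the stretch of the path in which the bonds change. As to position, the blind forecast that the transition state would be central does not hold: judged by how far the bond changes have come at the transition state, 34% on average (under 40% early, over 60% late), the transition state is early; the per cent of the stretch says where it lies on the way, which is another measure.

For the height of that saddle the calculation gives a barrier that comes to 23.1 kcal/mol in electronic energy above the minimum at the reactant end of the path at ωB97M-V/def2-TZVP//B3LYP-D3(BJ)/def2-SVP in the gas phase. The energies of the path itself yield a barrier that comes to 18.6 kcal/mol in electronic energy above the minimum at the reactant end of the path at B3LYP-D3(BJ)/def2-SVP in the gas phase. The blind forecast of 26.0 kcal/mol for the barrier in electronic energy above the minimum at the reactant end of the path at B3LYP-D3(BJ)/def2-SVP in the gas phase lies 7.4 kcal/mol over the calculated value.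

On the sequence: the blind forecast that O4-C1 would change before C2-C9 along the path has the numbers leaning in its favour: the bond orders past the saddle put O4-C1 ahead, though it does not lead by enough on every measure for a firm call. The forecast that the path would run in one stage holds: the path runs in one stage.

Look again at C2 and C9, and at O4 and C1, now past the saddle: 51% of the way along the stretch of the path in which the bonds change, the electronic energy at B3LYP-D3(BJ)/def2-SVP in the gas phase lies 13.9 kcal/mol above the minimum at the reactant end of the path; C2-C9 measures 2.13 Å (bond order 0.51), O4-C1 measures 1.93 Å (0.31). The point at 51% of that stretch is not the path's end: its energy stands 54.3 kcal/mol above the minimum at the product end of the path. For the whole step the calculation gives a reaction energy that comes to -40.4 kcal/mol in electronic energy between the minima at the two ends of the path at B3LYP-D3(BJ)/def2-SVP in the gas phase.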